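Exam question: follow the step `CC(C)/[CH:7]=[S+:1]/[O-:8].C=CC[CH:4]=[CH2:3]>>C=CC[C@H:4]1[O:8][S:1][C@H:7](C(C)C)[CH2:3]1` along its path from the reactant end to the product end, and state where its transition state lies, how high its barrier stands and what the path does to the bonds.

At the reactant end stand two separate molecules. The first is `CC(C)/[CH:7]=[S+:1]/[O-:8]`. Its carbon C7 carries one hydrogen and the isopropyl group and is doubly bonded to S1; S1 bears a formal positive charge, and the oxygen O8 on S1 bears a formal negative charge. The second is `C=CC[CH:4]=[CH2:3]`. Its double bond C3-C4 joins the methylene end C3 to C4, and C4 carries the allyl group. The other double bond of this molecule appears unchanged in the product as drawn. As drawn, from left to right, this step is a 1,3-dipolar cycloaddition of a sulfine (a thiocarbonyl oxide) to an alkene. This sulfine has two forms, and this step starts from the one with the larger group on carbon across from the oxygen; its barrier and reaction energy count from that form alone.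

The product as drawn is `C=CC[C@H:4]1[O:8][S:1][C@H:7](C(C)C)[CH2:3]1`. It holds a ring of five atoms, running from S1 through O8, C4 and C3 to C7. Two bonds form to close this ring, C7-C3 and O8-C4. As drawn, C7-S1 drops to a single bond, and C3-C4 drops to a single bond. The allyl group stays on C4 and the isopropyl group stays on C7. The path followed here runs through the exo transition state.

For the energies in this answer, unless something else is named, an energy here is an electronic energy at B3LYP-D3(BJ)/def2-SVP in the gas phase and a barrier is counted from the complex of the two partners. For the bonds, the charges are IAO charges and the bond orders are of Wiberg's kind, in the IAO basis.

The atoms to watch are C7 and C3, then O8 and C4. Once 4% of the stretch of the path in which the bonds change lies behind, the electronic energy at B3LYP-D3(BJ)/def2-SVP in the gas phase has come to 4.9 kcal/mol above the complex of the two partners; C7-C3 measures 2.69 Å (bond order 0.06), O8-C4 measures 2.66 Å (0.05).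

Where does the transition state lie? The transition state is reached at 45% of the stretch of the path in which the bonds change.

How high is the barrier? The calculation gives a barrier of 12.8 kcal/mol at B3LYP-D3(BJ)/def2-SVP in the gas phase, in electronic energy, above the complex of the two partners. Beside it stands a barrier of 21.1 kcal/mol at ωB97M-V/def2-TZVP//B3LYP-D3(BJ)/def2-SVP in the gas phase, in electronic energy, above the complex of the two partners.

Is this transition state early or late? Early or late is judged here by the bond orders: on average the two forming bonds have come 34% of their way at the transition state (early under 40%, late over 60%), which makes it early; the place on the way, in per cent of the stretch, is a second measure.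

Over the whole stretch the answer on stages is plain: along the path the bonds change in one stage.

The pairs C7-C3 and O8-C4 are the ones to read again, now that the ring of S1, O8, C4, C3 and C7 is closing. Once 98% of the stretch of the path in which the bonds change lies behind, the electronic energy at B3LYP-D3(BJ)/def2-SVP in the gas phase has come to 28.6 kcal/mol below the complex of the two partners; C7-C3 measures 1.60 Å (bond order 0.98), O8-C4 measures 1.63 Å (0.85).

At 98% of that stretch the path is not yet at its end: the energy there lies 10.9 kcal/mol above the minimum at the product end of the path. For the whole step, the calculation finds a -39.5 kcal/mol reaction energy at B3LYP-D3(BJ)/def2-SVP in the gas phase, in electronic energy, between the minima at the two ends of the path. The def2-SVP basis is too small for the bonds of oxidised sulfur. On the same geometries the more reliable ωB97M-V/def2-TZVP gives this step a reaction energy of -33.3 kcal/mol.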